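Which bonds have to be made and which broken in `COC(OC)[C:5]#[N+:1][CH-:9][C:2](C)=[CH2:7]>>COC(OC)[C:5]1=[N:1][CH:9]=[C:2](C)[CH2:7]1`?

The step drawn here, read from left to right, is a 1,5-electrocyclisation of a C-vinyl nitrile ylide.

One bond has to be made: C5-C7, the new bond between the two ends of the chain. None has to be broken outright, as every pair of atoms bonded on the left is still bonded on the right.

What is the reactant, as drawn? It is an open chain that bears two formal charges, plus on N1 and minus on C9. The charged part of the chain holds a carbon-nitrogen triple bond between C5 and N1.

What sits at the reacting atoms? C5, at one end, carries a dimethoxymethyl group. C7, at the other end, is a terminal methylene, double-bonded to C2. C2 carries a methyl group, and C9 carries one hydrogen.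

What is the product? It is a neutral ring of five atoms, four of them carbon and one nitrogen, with no formal charge on any atom.

Which bonds change as drawn, beside the new one? C2-C7 drops to a single bond. C9-C2 rises to a double bond. The triple bond between C5 and N1 is a double bond on the right.

The level is B3LYP-D3(BJ)/def2-SVP in the gas phase, for geometries and harmonic frequencies too; both reaction energies are differences between the reactant and the product, each at its lowest located minimum, product side less reactant side; the class is one in which one molecule becomes another. This step's reaction energy is -43.3 kcal/mol in electronic energy and -41.5 kcal/mol with zero-point energy: a correction of +1.8 kcal/mol. Zero-point energy is what vibrations hold even at absolute zero; no molecule is gained or lost here, so the correction reflects stiffer or softer vibrations, not more or fewer of them. For the 14,077 computed steps of whatever class in which one molecule becomes another, the largest with 26 non-hydrogen atoms, the corrections have their median at 0.0 kcal/mol; -0.9 kcal/mol to +1.8 kcal/mol holds four in five; where no class is known, nothing is added to the electronic reaction energy; keep a margin of 1.8 kcal/mol. For the 99 steps counted in this class alone the correction has a median of +1.9 kcal/mol and spans +1.6 kcal/mol to +2.1 kcal/mol in four cases of five; the step told here stands inside that range. On a further step of the class the estimate of the reaction energy with zero-point energy is its electronic reaction energy plus 1.9 kcal/mol, give or take 0.3 kcal/mol, as far as that range reaches from the median; the two margins come from how far the corrections scatter; the error of the level itself is in neither. Worked on this step, the rule by the count of molecules keeps -43.3 kcal/mol; computed: -41.5 kcal/mol; 1.8 kcal/mol apart, inside the count's margin of 1.8 kcal/mol. The class's rule, worked likewise: -43.3 kcal/mol plus 1.9 kcal/mol gives -41.4 kcal/mol, 0.1 kcal/mol from the computed -41.5 kcal/mol, inside the class's margin of 0.3 kcal/mol; on this step the class's rule is the closer of the two. This step's electronic reaction energy is better taken from ωB97M-V/def2-TZVP, which on the same geometries gives -50.9 kcal/mol.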